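`[CH:6]#[N+:1][NH-:9].CC(=O)N(C)C[C:4]#[CH:2]`

Two bonds have to be made, C6-C4 and N9-C2, and I write them down against the whole step: `[CH:6]#[N+:1][NH-:9].CC(=O)N(C)C[C:4]#[CH:2]>>CC(=O)N(C)C[c:4]1[cH:6][n:1][nH:9][cH:2]1`. No bond is drawn as breaking.

As drawn, from left to right, this step is a 1,3-dipolar cycloaddition of a nitrile imine to an alkyne.

I read the left side now. C6 carries one hydrogen and is triple-bonded to N1. N1 bears the positive charge and is bonded to N9, which bears the negative charge and one hydrogen. The alkyne is C4 and C2. C2 is the terminal carbon with its hydrogen, and C4 holds the methylene group that leads to the amide nitrogen.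

Then the right side. C6 is bonded to C4, N9 is bonded to C2, and a five-membered ring is closed. The methylene group stays on C4. C4-C2 is a ring bond there, and so is C6-N1.

At the saddle point the reacting atoms form a ring of five atoms. That saddle point and the minima on both sides were optimised at B3LYP-D3(BJ)/def2-SVP in gas phase. Every other level I take up is a single point on those geometries.

I have three questions. How high is the barrier? What is the reaction energy? How far does each number differ from level to level?

I start at the geometry's own level. Unless the sentence names something else, read every energy as electronic energy at B3LYP-D3(BJ)/def2-SVP in the gas phase and every barrier as measured from the separated molecules. The calculation gives a 5.3 kcal/mol barrier in electronic energy above the separated molecules at B3LYP-D3(BJ)/def2-SVP in the gas phase. For the whole step I have a reaction energy that comes to -112.2 kcal/mol in electronic energy between the separate, relaxed molecules of the two sides at B3LYP-D3(BJ)/def2-SVP in the gas phase.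

Now I keep the functional and change the basis set. This brings a 7.2 kcal/mol barrier in electronic energy above the separated molecules at B3LYP-D3(BJ)/def2-TZVP//B3LYP-D3(BJ)/def2-SVP in the gas phase. From B3LYP-D3(BJ)/def2-SVP to B3LYP-D3(BJ)/def2-TZVP//B3LYP-D3(BJ)/def2-SVP the barrier, counted from the separated molecules, rises by 1.9 kcal/mol; both barriers are in electronic energy in the gas phase. The whole step now carries a reaction energy that comes to -104.0 kcal/mol in electronic energy between the separate, relaxed molecules of the two sides at B3LYP-D3(BJ)/def2-TZVP//B3LYP-D3(BJ)/def2-SVP in the gas phase.

I go back to the basis set I began with and change the functional. The saddle point now stands at a 4.6 kcal/mol barrier in electronic energy above the separated molecules at PBE0-D3(BJ)/def2-SVP//B3LYP-D3(BJ)/def2-SVP in the gas phase. From B3LYP-D3(BJ)/def2-SVP to PBE0-D3(BJ)/def2-SVP//B3LYP-D3(BJ)/def2-SVP the barrier, counted from the separated molecules, moves by 0.7 kcal/mol: the two values count as about the same; both barriers are in electronic energy in the gas phase. For the two ends of the step I note a reaction energy that comes to -123.3 kcal/mol in electronic energy between the separate, relaxed molecules of the two sides at PBE0-D3(BJ)/def2-SVP//B3LYP-D3(BJ)/def2-SVP in the gas phase.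

I turn to M06-2X/6-31G(d). The calculation has a 6.5 kcal/mol barrier in electronic energy above the separated molecules at M06-2X/6-31G(d)//B3LYP-D3(BJ)/def2-SVP in the gas phase. From B3LYP-D3(BJ)/def2-SVP to M06-2X/6-31G(d)//B3LYP-D3(BJ)/def2-SVP the barrier, counted from the separated molecules, rises by 1.2 kcal/mol; both barriers are in electronic energy in the gas phase. The two ends of the step are separated by a reaction energy that comes to -118.6 kcal/mol in electronic energy between the separate, relaxed molecules of the two sides at M06-2X/6-31G(d)//B3LYP-D3(BJ)/def2-SVP in the gas phase.

One level remains, with that same functional and another basis set. I write down a 7.8 kcal/mol barrier in electronic energy above the separated molecules at M06-2X/6-311+G(d,p)//B3LYP-D3(BJ)/def2-SVP in the gas phase. From B3LYP-D3(BJ)/def2-SVP to M06-2X/6-311+G(d,p)//B3LYP-D3(BJ)/def2-SVP the barrier, counted from the separated molecules, rises by 2.5 kcal/mol; both barriers are in electronic energy in the gas phase. The whole step closes with a reaction energy that comes to -112.2 kcal/mol in electronic energy between the separate, relaxed molecules of the two sides at M06-2X/6-311+G(d,p)//B3LYP-D3(BJ)/def2-SVP in the gas phase.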